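Which groups stand on the reacting atoms? In `F[C:3]F`, the carbene carbon C3 carries two fluorine atoms. The partner `CO[C:9]1=[CH:2]CCC1=O` is a methoxy-substituted cyclopentenone, with the double bond C9-C2 inside its five-membered ring. C9 bears the methoxy group and is bonded to the ketone carbon of the ring. C2 bears one hydrogen atom and is bonded to a ring methylene.

Drawn in full, the step is `F[C:3]F.CO[C:9]1=[CH:2]CCC1=O>>CO[C@@:9]12C(=O)CC[C@@H:2]1[C:3]2(F)F`. The step drawn here, read from left to right, is an addition of a singlet carbene to an alkene (cyclopropanation).

What is the molecule on the product side? It is `CO[C@@:9]12C(=O)CC[C@@H:2]1[C:3]2(F)F`, a bicyclic ketone in which a three-membered ring is fused to the five-membered ring. The three-membered ring consists of C2, C3 and C9.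

Which bonds are new, and which are gone? Two bonds form, C3-C9 and C3-C2. No bond breaks as drawn, and C9-C2 drops to a single bond, which is the edge shared by the two rings.

What sits at the reacting atoms in the product? C3 has four single bonds, to two fluorine atoms, C2 and C9. C9 and C2 are both drawn as stereocentres, and C9 bears four groups other than hydrogen.

The energies are electronic, in the gas phase; a reaction energy is the difference between the separate, relaxed molecules of the two sides; one set of geometries, optimised at B3LYP-D3(BJ)/def2-SVP, serves both levels. This step's reaction energy is -43.4 kcal/mol at M06-2X/def2-TZVP and -40.6 kcal/mol at ωB97M-V/def2-TZVP; that is a shift of +2.8 kcal/mol. Within the class, over 134 counted steps, the shift has a median of +2.9 kcal/mol, eight of ten from +2.3 kcal/mol to +3.4 kcal/mol; this step is among those counted and lies inside that span. For a further step of this class, add 2.9 kcal/mol to its reaction energy at M06-2X/def2-TZVP to estimate the one at ωB97M-V/def2-TZVP, with a margin of 0.6 kcal/mol, as far as that span reaches from the median; that margin is on the change of level alone. On this step: -43.4 kcal/mol plus 2.9 kcal/mol gives -40.5 kcal/mol, against -40.6 kcal/mol at ωB97M-V/def2-TZVP, a gap of 0.1 kcal/mol, inside the margin.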